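What does it cost to tie the two ends of this open cation together? The step as drawn is `CO[C+]([CH:1]=[CH2:6])/[CH:4]=[CH:2]/C>>COC1=[CH:4][C@@H:2](C)[CH2:6][CH+:1]1`. As drawn, from left to right, this step is a 4 pi electrocyclic ring closure of a pentadienyl cation.

Start with the left side. The central carbon carries the formal positive charge and a methoxy group. One arm is a plain vinyl group, with C1 double-bonded to the methylene carbon C6. The other arm has C4 double-bonded to C2, and C2 carries a methyl group. On the right, C6 and C2 are joined, giving a five-membered ring. The C6-C2 bond forms in this step. C6-C1 drops to a single bond, C4-C2 drops to a single bond, the bond between the methoxy-bearing carbon and C4 rises to a double bond, and the drawn charge sits on C1.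

How close have C6 and C2 come at the top of the path, and how far has each bond change gone there? The optimised geometry has C6-C2 measuring 2.02 Å at the transition state, and the closed ring has C6-C2 measuring 1.54 Å at the product end of the path. For the electronic side of the picture, by bond order is meant the Wiberg bond order in the IAO basis, by charge the IAO charge, at B3LYP-D3(BJ)/def2-SVP. The new bond shows a C6-C2 bond order of 0.48 at the transition state, and C6-C2 has made 47% of its change in bond order. The bonds drawn double on the left show a C6-C1 bond order of 1.41 and a C4-C2 bond order of 1.36. This is a central transition state. The path has a single stage.

Does either end of the new bond pick up charge on the way? The methylene end has a charge of -0.17 e on C6 at the reactant end of the path, and then a charge of -0.20 e on C6 at the transition state. The methyl-bearing end has a charge of 0.02 e on C2 at the reactant end of the path, and then a charge of -0.03 e on C2 at the transition state.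

Now the cost. Energies are given in electronic energy at ωB97M-V/def2-TZVP//B3LYP-D3(BJ)/def2-SVP in the gas phase, unless something else is named, and a barrier is counted from the minimum at the reactant end of the path. The calculation finds a 20.6 kcal/mol barrier in electronic energy above the minimum at the reactant end of the path at ωB97M-V/def2-TZVP//B3LYP-D3(BJ)/def2-SVP in the gas phase. Where does the ring cation end up? The step closes with a reaction energy of 3.3 kcal/mol in electronic energy between the minima at the two ends of the path at ωB97M-V/def2-TZVP//B3LYP-D3(BJ)/def2-SVP in the gas phase.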